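In `C=CC[N+:6](=[CH2:5])[O-:8].CS[C:1]#[C:3]C>>C=CC[N:6]1[CH2:5][C:3](C)=[C:1](SC)[O:8]1`, the nitrone carries an allyl group on N6, and N6 is joined by a double bond to C5, a methylene carbon with two hydrogens, and by a single bond to O8. As drawn, N6 bears the formal positive charge and O8 the formal negative charge. The alkyne has two different ends: C1 bears a methylthio group through sulfur, and C3 bears a methyl group. Neither alkyne carbon holds a hydrogen. The nitrone offers a chain of three atoms, C5, N6 and O8, and its two outer atoms are the ones that take up new bonds; the alkyne offers the two carbons of its triple bond. The labels fix the orientation: C5 bonds to C3, the methyl-bearing carbon, and O8 bonds to C1, the sulfur-bearing carbon. Two bonds form, C5-C3 and O8-C1, and the product holds a five-membered ring that runs N6, C5, C3, C1, O8 and back to N6. C5-N6 drops to a single bond. C3-C1 drops to a double bond, which stays in the ring. The formal charges on N6 and O8 are gone in the product, where N6 holds three single bonds: to the allyl group, to C5 and to O8. C5 ends with four single bonds, two of them to hydrogen, and C1 now carries both oxygen and sulfur. The allyl double bond, the methyl group and the methylthio group are drawn unchanged on both sides. At the saddle point the reacting atoms form a ring of five atoms. How high does that saddle point lie?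

Energies are electronic, at B3LYP-D3(BJ)/def2-SVP; the barrier is counted from the complex of the two partners; each number in a solvent rests on single points at the gas-phase geometries and is set against the gas phase; 0.5 kcal/mol or less counts as about the same. For this addition the calculation finds a barrier of 16.3 kcal/mol in the gas phase. The conductor-like model raises the barrier by 1.8 kcal/mol in acetonitrile and raises it by 0.9 kcal/mol in toluene. SMD raises the barrier by 1.6 kcal/mol in acetonitrile and raises it by 0.7 kcal/mol in toluene. For each solvent the two continuum models, the conductor-like one and SMD, give barriers within 0.5 kcal/mol of each other. By charge is meant the IAO charge. The labelled atoms are C1 and C3 of the alkyne and C5, N6 and O8 of the nitrone, and at them C5-C3 and O8-C1 form, C5-N6 drops to a single bond and C3-C1 drops to a double bond. The labelled atoms bear 0.22 e less charge, whatever its sign, at the transition state than at the reactant end of the path. In every 100 steps computed alike whose labelled atoms bear over 0.10 e less charge, signs aside, at the transition state, acetonitrile in the conductor-like model lowers the barrier in 31, raises it in 33 and leaves it about the same in 36: this step belongs to the 33 with the higher barrier; in SMD acetonitrile raises this step's barrier.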